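Notes for later, on a forecast made blind. The forecaster saw the structures, the bonds that change, the level, the medium and what was asked. It saw no number of the calculation, so everything it wrote came from reading the drawing.

The step as drawn: `COC[N:9]=[N+:6]=[N-:1].CO/[CH:3]=[CH:7]/C>>COC[N:9]1[N:6]=[N:1][C@H:3](OC)[C@H:7]1C`. As drawn, from left to right, this step is a 1,3-dipolar cycloaddition of an azide to an alkene. Partner A is `COC[N:9]=[N+:6]=[N-:1]`, which bears N1, N6 and N9, and partner B is `C/[CH:7]=[CH:3]/OC`, which bears C3 and C7.

Read the labels first. N1 is the terminal nitrogen of the azide, N6 is the middle one, and N9 is the nitrogen that carries the methoxymethyl group. As drawn, N6 bears the formal plus charge and N1 the formal minus charge. On the alkene, C3 bears the methoxy group and C7 the methyl group. The drawn product has two new bonds, N9-C7 and N1-C3, each joining a nitrogen to a carbon. These close a five-membered ring of N9, N6, N1, C3 and C7. C7-C3 drops to a single bond, and N9-N6 drops to a single bond. The ring keeps one double bond, between N6 and N1. No atom leaves: both partners end up whole in one molecule.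

The forecaster reasoned that the methoxy group polarised the alkene. It thought of C3 as the electron-poor carbon and of C7 as the nucleophilic one. The forecaster mistakenly judged N1 to be the more electron-rich end of the azide and N9 the more electrophilic one; in an azide the substituted nitrogen is the nucleophilic end and the terminal nitrogen the electrophilic one. From that premise it concluded that the nucleophilic carbon would attack the supposedly electrophilic nitrogen along N9-C7. The forecaster expected N9-C7 to lead and to be the shorter forming bond, while N1-C3 should lag and stay longer.

The forecaster thought the frontier orbital gap would be modest. It reasoned that two molecules coming together would lose translational and rotational freedom, and that this entropic cost would come on top of the electronic barrier. The forecaster concluded that the free-energy barrier should be the sum of those two parts.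

The forecaster pictured both forming bonds as still distant from their final lengths. It pictured the azide and the alkene as already bent, and it pictured the charge transfer as well underway. The forecaster concluded that the transition state should be central.

Now the calculation, one item at a time. How long are the new bonds at the transition state? The optimised structure has an N9-C7 distance of 2.13 Å at the transition state. The forecast of 2.15 Å for N9-C7 turned out 0.02 Å too long, which counts as a hit. For the other new bond the calculation finds an N1-C3 distance of 2.19 Å. The forecast of 2.30 Å for N1-C3 turned out 0.11 Å too long, which counts as a hit. Side by side, N9-C7 at the transition state, 2.13 Å, is shorter than N1-C3, 2.19 Å. For scale, the two bonds stand at an N9-C7 distance of 1.47 Å at the product end of the path and an N1-C3 distance of 1.49 Å. Along the path N9-C7 and N1-C3 change together.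

On to the electrons. The charges are IAO charges and the bond orders are of Wiberg's kind, in the IAO basis, at B3LYP-D3(BJ)/def2-SVP. The new bonds carry an N9-C7 bond order of 0.33 at the transition state and an N1-C3 bond order of 0.34. The partners' own bonds stand at an N9-N6 bond order of 1.40, a C7-C3 bond order of 1.47 and an N6-N1 bond order of 2.08. Between the partners, partner A has taken up 0.12 e of charge at the transition state, and partner B has given up 0.12 e of charge at the transition state. Where does that leave the two new bonds? At the transition state, N1-C3 and N9-C7 are about equally far along. The two forming bonds have made 35% of their change in bond order on average at the transition state. The blind forecast that the transition state would be central does not hold: the transition state is early.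

That leaves the energies. Unless the sentence names something else, read every energy as free energy (harmonic, 1 atm) at ωB97M-V/def2-TZVP on geometries from B3LYP-D3(BJ)/def2-SVP in the gas phase and every barrier as measured from the separated molecules. The path runs in one stage. Between the two ends of that path lies a reaction energy of -15.8 kcal/mol at ωB97M-V/def2-TZVP//B3LYP-D3(BJ)/def2-SVP in the gas phase, in free energy (harmonic, 1 atm), between the separate, relaxed molecules of the two sides. Over the same path the climb comes out as a barrier of 36.0 kcal/mol at ωB97M-V/def2-TZVP//B3LYP-D3(BJ)/def2-SVP in the gas phase, in free energy (harmonic, 1 atm), above the separated molecules. The blind forecast of 31.0 kcal/mol for the barrier in free energy (harmonic, 1 atm) above the separated molecules at ωB97M-V/def2-TZVP//B3LYP-D3(BJ)/def2-SVP in the gas phase turned out 5.0 kcal/mol too low.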